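Which bonds change when this bicyclic lactone loses carbon dioxide, and how high is the barrier?

Let us start with the drawing: `CC[C@H]1[C@H](C=O)[C@H:3]2[CH:7]=[CH:4][C@@H:5]1[C:6](=O)[O:1]2>>O=[C:6]=[O:1].CC[C@H]1[C@H](C=O)[CH:3]=[CH:7][CH:4]=[CH:5]1`. C3 carries O1, and the carbon next to C3 carries the aldehyde group. C5 carries C6, the carbonyl carbon of the lactone, and the carbon next to C5 carries the ethyl group. O1 and C6 are bonded to each other, so a lactone bridge joins C3 to C5. C4 and C7 are joined by the double bond that links C5 to C3 on the other side.

As drawn, from left to right, this step is a retro-Diels-Alder loss of carbon dioxide from the bicyclic adduct of a 2-pyrone and an alkene.

Two bonds break, C3-O1 and C5-C6. C7-C3 and C5-C4 each rise to a double bond, C4-C7 drops to a single bond, and O1-C6 rises to a double bond in carbon dioxide.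

What would one expect from the structures? The forecaster reasoned that the step would run in one stage through a single transition state, because both breaking bonds would sit in one cyclic array of electrons. It reasoned that their cleavages would reinforce each other. The forecaster expected C3-O1 to be the weaker and more polar bond, with the lone pairs on O1 assisting its lengthening. C5-C6 would be the stiffer bond and should lag at the transition state. The forecaster judged that the step should be only modestly downhill, and that this would place the transition state near the middle of the path. The forecaster reasoned that two strong bonds stretching at once should set the height of the barrier.

Now follow the path from the reactant end. The setting, unless another is named: electronic energy, B3LYP-D3(BJ)/def2-SVP, the gas phase, with a barrier measured from the minimum at the reactant end of the path. The bond orders are of Wiberg's kind, in the IAO basis.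

Watch C3-O1 and C5-C6 here: 27% into the stretch of the path in which the bonds change, the electronic energy at B3LYP-D3(BJ)/def2-SVP in the gas phase stands at 23.8 kcal/mol above the minimum at the reactant end of the path; C5-C6 is 1.58 Å long (bond order 0.86), C3-O1 is 1.93 Å long (0.60).

Where does the transition state lie? The transition state is reached at 51% of the stretch of the path in which the bonds change. The blind forecast that the transition state would be central holds: early or late is judged here by the bond orders: on average the two breaking bonds have come 53% of their way at the transition state (early under 40%, late over 60%), which makes it central; the place on the way, in per cent of the stretch, is a second measure.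

How high is it? The calculation gives a 38.6 kcal/mol barrier in electronic energy above the minimum at the reactant end of the path at ωB97M-V/def2-TZVP//B3LYP-D3(BJ)/def2-SVP in the gas phase. The path's own figure is a 31.6 kcal/mol barrier in electronic energy above the minimum at the reactant end of the path at B3LYP-D3(BJ)/def2-SVP in the gas phase. The blind forecast of 33.0 kcal/mol for the barrier in electronic energy above the minimum at the reactant end of the path at B3LYP-D3(BJ)/def2-SVP in the gas phase lies 1.4 kcal/mol over the calculated value and counts as a hit.

Do the two breaking bonds change together or one after the other? The blind forecast that C3-O1 would change before C5-C6 along the path holds: along the path C5-C6 lags behind C3-O1. Bond by bond, C3-O1 is half changed at 38% of the stretch of the path in which the bonds change, and C5-C6 is half changed at 60% of that stretch. As for the shape of the path, the blind forecast that the path would run in one stage holds: along the path the bonds change in one stage.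

Now C5-C6 and C3-O1 again: 100% into the stretch of the path in which the bonds change, the electronic energy at B3LYP-D3(BJ)/def2-SVP in the gas phase stands at 10.1 kcal/mol above the minimum at the reactant end of the path; C5-C6 is 2.38 Å long (bond order 0.08), C3-O1 is 2.51 Å long (0.02).

At 100% of that stretch the path is not yet at its end: the energy there lies 19.2 kcal/mol above the minimum at the product end of the path.

The whole step carries a -9.1 kcal/mol reaction energy in electronic energy between the minima at the two ends of the path at B3LYP-D3(BJ)/def2-SVP in the gas phase.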